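Seeing `O=C1c2ccccc2C(=O)C([NH:7][CH:8]C(C)C)=C1.[CH:3](=[CH2:1])C#N>>CC(C)[C@H:8]([NH:7]C1C(c2ccccc2C(C=1)=O)=O)[CH2:1][CH:3]C#N`, the forecaster thought of a favourable polar match: an electron-rich radical at C8 should meet an electron-poor alkene. In kind, the step is an attack of a carbon radical on an alkene bearing an acceptor group. The drawing fixes a few things. C8 carries the isopropyl group and is bonded to N7, and N7 sits on a ring with two carbonyl groups. C1 is the methylene end of the acrylonitrile, C8-C1 is the new bond, and in the product C3 bears the unpaired electron beside the cyano group.

What has to be weighed to put a figure on the climb? The forecaster reasoned that charge should flow from the radical into the alkene, which would make for an early transition state. Several things should temper that. The lone pair on N7 should be shared with the ring, and it should give C8 less help than a simple amine would. The radical should lose part of its stabilisation on addition, and the isopropyl group should hinder the attack. The forecaster also argued that the flat ring would hold the acrylonitrile, and that part of this binding would be lost at the tighter transition state. That loss should add to the barrier. The forecaster pictured an early transition state and a stabilised radical, and it concluded that C8-C1 should remain long.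

Before any of this can be tested, what exactly is being counted? The measure is gas-phase electronic energy, from the two partners' complex. Behind coordinates and energies stands a neural network potential named OrbMol v2.

How high is the climb? The step has a barrier of 16.8 kcal/mol. The blind forecast of 8.0 kcal/mol for the barrier ended up 8.8 kcal/mol too low. Only one starting arrangement and conformer of the partners was followed.

And the balance between the two sides? The calculation reports a reaction energy of -6.8 kcal/mol from one end of the path to the other.

What of the alkene itself? In the drawing, C1-C3 drops to a single bond. The optimised structures give a C1-C3 distance of 1.33 Å at the start of the path, a C1-C3 distance of 1.36 Å at the saddle point and a C1-C3 distance of 1.49 Å in the path's last minimum.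

C8-N7 is drawn single on both sides. Does its length stay put? The computed values are a C8-N7 distance of 1.29 Å at the start of the path, a C8-N7 distance of 1.37 Å at the saddle and a C8-N7 distance of 1.46 Å at the path's end.

That leaves the new bond, the one distance that was given a figure in advance. Two values describe it: a C8-C1 distance of 1.55 Å at the end of the path and a C8-C1 distance of 2.24 Å at the saddle. The forecast of 2.30 Å for C8-C1 ended up 0.06 Å too long. The potential was trained to match ωB97M-V with def2-TZVPD.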